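How far have the forming bonds of this step come at its saddle point, and how does that stand beside the reaction energy, within its class and from class to class?

The groups on and next to the reacting atoms can be read from the reaction as drawn: `FC(F)(F)[C:8]([CH:1]=[CH2:6])=[O:9].C1C[CH:2]=[CH:5]1>>FC(F)(F)[C:8]1=[CH:1][CH2:6][C@@H:5]2CC[C@@H:2]2[O:9]1`. One molecule, `[CH2:6]=[CH:1][C:8](=[O:9])C(F)(F)F`, is a ketone. Its carbonyl carbon C8 carries the oxygen O9 and two groups. One is a trifluoromethyl group, attached directly to C8, with its three fluorine atoms. The other is a vinyl group, in which C1 bears one hydrogen and C6 is a methylene end. The other molecule, `[CH:2]1=[CH:5]CC1`, is cyclobutene, a four-membered ring. Its alkene carbons C2 and C5 each bear one hydrogen and one ring methylene group. The two ring methylene groups are bonded to each other, and the ring bears no substituent.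

As drawn, from left to right, this step is a hetero-Diels-Alder reaction of a heterodiene with an alkene.

The heterodiene is the chain O9, C8, C1, C6, and the alkene contributes C2 and C5. Two bonds form in this step. C6-C5 joins the methylene end of the vinyl group to one alkene carbon, and O9-C2 joins the carbonyl oxygen to the other. No bond breaks. C8-O9 drops to a single bond, C6-C1 drops to a single bond, and C5-C2 drops to a single bond, while C1-C8 rises to a double bond. At the saddle point the reacting atoms form a ring of six atoms, and the transition state is endo.

The product is `FC(F)(F)[C:8]1=[CH:1][CH2:6][C@@H:5]2CC[C@@H:2]2[O:9]1`. It holds a six-membered ring made of O9, C8, C1, C6, C5 and C2, and this ring shares C5-C2 with the four-membered ring that comes from cyclobutene. The trifluoromethyl group stays on C8, which is now a ring carbon bonded to O9 and C1. C1 keeps its hydrogen, and C6 is now a ring methylene group between C1 and C5. C2 now bears O9, and each of C2 and C5 keeps one hydrogen.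

A bond's progress is the share made of its change in Wiberg bond order from end to end of the path; the energies, electronic, in the gas phase, at B3LYP-D3(BJ)/def2-SVP, count from the complex of the two partners. 14.1 kcal/mol up to the saddle point, -35.6 kcal/mol from end to end of the path. The saddle point has C6-C5 at 2.05 Å (bond order 0.45) and O9-C2 at 2.30 Å (bond order 0.23). There the two forming bonds have come 34% of their way on the mean; in its class, 165 steps computed alike, the median is 35% and eight of ten lie between 28% and 42%: this step lies inside that span. Halved at the median of their reaction energies, -29.0 kcal/mol, these steps show a median of 30% at the saddle points of the more downhill half and of 39% in the other half: in this class the bonds have come less far at the saddle points of the more downhill steps; this step is of the more downhill half. Beside two other classes computed alike, from the most downhill on, each with its median reaction energy and the median of how far the bonds have come at its saddle points: 120 steps of the kind an epoxidation of an alkene by a peracid (the Prilezhaev reaction): -52.6 kcal/mol, 28%; this step's own class, 165 steps: -29.0 kcal/mol, 35%; 45 steps of the kind a loss of dihydrogen from a cyclohexa-1,4-diene to an arene: -3.4 kcal/mol, 47%. Over the steps of this step's class the bond in C6-C5's place is the further along at the saddle point in 63 of every 100, the one in O9-C2's place in 0; in 37 the two are level or no call can be made; in this step C6-C5 is the further along.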